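`COC[C@@H:6](C)[CH2:3][O:1][CH:7]=[O:4]>>COC[C:6](C)=[CH2:3].[O:1]=[CH:7][OH:4]`

`C[C@H:6](F)[CH2:3][O:1][CH:7]=[O:4]>>C[C:6](F)=[CH2:3].[O:1]=[CH:7][OH:4]`

The two reactions shown share their class: either one, taken from left to right as drawn, is an ester pyrolysis (syn elimination of an acid from a carboxylic or carbonic ester).

Both the methoxymethyl member and the fluoro member have one molecule on the left-hand side, a formate ester, and two on the right-hand side, an alkene and formic acid. In each reaction the H6-O4 bond forms, and the H6-C6 and C3-O1 bonds break. C6-C3 rises to a double bond, O1-C7 rises to a double bond, and C7-O4 drops to a single bond. The one changed group stands directly on C6, an atom whose bonds change: a methoxymethyl group in the methoxymethyl member, a fluorine atom in the fluoro member. The methoxymethyl group is attached through its methylene carbon, and its oxygen stands two bonds from C6. On the left-hand side the changed group shares C6 with H6. On the right-hand side it sits on C6 as an alkene carbon, double-bonded to C3.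

Only the medium changes; the reaction energies stay electronic and at B3LYP-D3(BJ)/def2-SVP; reactants and products keep their gas-phase structures, and the solvent model is applied to these in a single-point calculation; right-hand side less left-hand side, taken between the separate, relaxed molecules of the two sides: that is either member's reaction energy; a difference of 1.0 kcal/mol or less is too close to call; above that, the lower reaction energy is the more negative or less positive one.

In the gas phase the methoxymethyl member shows a reaction energy of 19.9 kcal/mol, the fluoro member one of 16.0 kcal/mol; the difference comes to 3.9 kcal/mol, and the lower value belongs to the fluoro member.

The reaction energies in a conductor-like polarizable continuum model of acetonitrile are 16.6 kcal/mol (the methoxymethyl member) and 14.0 kcal/mol (the fluoro member): a difference of 2.6 kcal/mol, and the fluoro member lies lower.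

The fluoro member's reaction energy less the methoxymethyl member's equals the energy of an exchange on paper, in which the fluoro member's reaction runs forwards and the methoxymethyl member's backwards.

Putting the conductor-like model of acetonitrile in place of the gas phase shifts the methoxymethyl member's reaction energy by -3.3 kcal/mol and the fluoro member's by -2.0 kcal/mol; with its sign, the difference is -3.9 kcal/mol before and -2.6 kcal/mol after the change, 1.3 kcal/mol apart.

The count for this class covers 204 pairs built from 220 reactions: this change of medium shifts a reaction energy by 2.9 kcal/mol and the difference within a pair by 0.4 kcal/mol, median sizes; in eight pairs out of ten the difference changes by at most 0.7 kcal/mol; for the 128 pairs that can be ranked in the gas phase, the ranking in the conductor-like model of acetonitrile is the same in 115, reversed in none and too close to call in 13; this pair is one of the pairs counted for the class.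

In the case of one more pair from this class, the difference in the gas phase serves as the estimate in the conductor-like model of acetonitrile, to within 0.7 kcal/mol eight times out of ten; in 115 of the 128 ranked pairs the lower member stays the same; for a single reaction energy the median shift is 2.9 kcal/mol: at least twice a difference's 0.4 kcal/mol; whether the continuum model is right in itself, these counts do not say.

Held against that rule, this pair's difference changes by 1.3 kcal/mol, outside the rule's 0.7 kcal/mol; the fluoro member stays the lower member, in the gas phase and in the conductor-like model of acetonitrile.

How often such an estimate holds was counted on some computed cases of the class; for further cases it may hold less often.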